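`C/[N:7]=[C:2](\C)[C:3](C)=[CH2:4]`

What does one methyl group on C2 do to the closure of a four-membered ring? The methyl member starts from `[CH2:4]=[C:3](C)/[C:2](C)=[N:7]/C` and ends in `C[C:3]1=[C:2](C)[N:7](C)[CH2:4]1`; the hydrogen member starts from `[CH2:4]=[C:3](C)/[CH:2]=[N:7]/C` and ends in `C[C:3]1=[CH:2][N:7](C)[CH2:4]1`. In each reaction C4-N7 forms and closes a ring of N7, C4, C3 and C2. C3-C4 drops to a single bond, C2-C3 rises to a double bond, and C2-N7 drops to a single bond. The two reactions differ at C2 alone, which bears a methyl group in one and a hydrogen atom in the other. The group therefore sits on a reacting atom: C2 forms no new bond and breaks none, yet both of its bonds within the chain change order. C2 is also bonded to N7, one end of the new bond, and stands two bonds away from C4, the other end. Does a group at this position alter the barrier, and in which direction? What happens at C4-N7 at the transition state? Where does each step end?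

What follows is electronic energy at ωB97M-V/def2-TZVP on geometries from B3LYP-D3(BJ)/def2-SVP in the gas phase wherever nothing else is named, with each barrier counted from the minimum at the reactant end of the path. In the calculation, going from the hydrogen member to the methyl member lowers the barrier in electronic energy above the minimum at the reactant end of the path at ωB97M-V/def2-TZVP//B3LYP-D3(BJ)/def2-SVP in the gas phase by 4.4 kcal/mol, from 49.4 kcal/mol to 45.0 kcal/mol. The transition states come next. Bond orders are Wiberg bond orders in the IAO basis, at B3LYP-D3(BJ)/def2-SVP. Along the path, the transition state is central in both members. The bond to ask about now is the new one, C4-N7. For this bond, the two members are about the same in the C4-N7 distance and the share of its change in bond order that C4-N7 has made, all at the transition state.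

The end of the path remains, with the ring product set against the open chain in each member. The reaction energy in electronic energy between the minima at the two ends of the path at ωB97M-V/def2-TZVP//B3LYP-D3(BJ)/def2-SVP in the gas phase for the hydrogen member, 17.4 kcal/mol, is higher than that for the methyl member, 11.5 kcal/mol. A second pair of barriers closes the comparison. The methyl member has a barrier of 43.2 kcal/mol in electronic energy above the minimum at the reactant end of the path at B3LYP-D3(BJ)/def2-SVP in the gas phase for the methyl member. The hydrogen member has a barrier of 48.8 kcal/mol in electronic energy above the minimum at the reactant end of the path at B3LYP-D3(BJ)/def2-SVP in the gas phase for the hydrogen member.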